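The cyano member is drawn as `C[C:1]([CH3:7])=[CH:10][C-:3](C)[N+:2]#[C:4]C#N>>C[C:1](=[CH2:7])/[CH:10]=[C:3](C)\[N:2]=[CH:4]\C#N`, and the isopropyl member as `CC(C)[C:4]#[N+:2][C-:3](C)[CH:10]=[C:1](C)[CH3:7]>>CC(C)/[CH:4]=[N:2]/[C:3](C)=[CH:10]\[C:1](C)=[CH2:7]`.

The pair shown is made of two reactions of a single class: each time, from left to right as drawn, a [1,6] shift of hydrogen from a methyl group, cis to the dipole on the far carbon of the vinyl group, to the nitrile carbon of a C-vinyl nitrile ylide, giving a 2-azatriene.

One group separates the two members: the cyano member carries a cyano group on C4, and the isopropyl member carries an isopropyl group at that position. On the left-hand side of each reaction stands the nitrile ylide. Its chain runs from C4 through N2 to C3, which bears a methyl group and is bonded to C10. C10 is double-bonded to C1, and C1 bears two methyl groups, one of them C7 with its hydrogen H7. N2 carries a formal positive charge and C3 a formal negative charge. On the right-hand side of each reaction stands the azatriene, which has no formal charges. In both members H7-C4 forms and H7-C7 breaks. C7-C1 rises to a double bond, C10-C3 rises to a double bond, N2-C4 drops from a triple to a double bond, and C1-C10 drops to a single bond, which leaves C7 as a methylene end. The changed group sits directly on C4, an atom whose bonds change: on the left-hand side its neighbour in the reacting chain is N2, and on the right-hand side C4 holds N2 and the former H7 beside it.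

Reactants and products keep their gas-phase structures, and the solvent model is applied to these in a single-point calculation; for both members the reaction energy is taken between the reactant and the product, each at its lowest located minimum, right-hand side less left-hand side; which member has the lower, that is the more negative, reaction energy is said only for differences above 1.0 kcal/mol; the reaction energies compared are electronic ones, from the single level B3LYP-D3(BJ)/def2-SVP.

The cyano member's reaction energy in the gas phase amounts to -19.8 kcal/mol, the isopropyl member's to -22.6 kcal/mol; the difference comes to 2.8 kcal/mol, and the lower value belongs to the isopropyl member.

The cyano member has a reaction energy of -19.6 kcal/mol in a conductor-like polarizable continuum model of toluene, the isopropyl member one of -22.5 kcal/mol: a difference of 2.9 kcal/mol, and the isopropyl member lies lower.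

On paper, the isopropyl member's reaction forwards and the cyano member's backwards add up to an exchange, whose energy is the isopropyl member's reaction energy less the cyano member's.

As the medium changes, the cyano member's reaction energy shifts by +0.2 kcal/mol, the isopropyl member's by +0.1 kcal/mol; the difference was -2.8 kcal/mol and becomes -2.9 kcal/mol: a change of 0.1 kcal/mol.

The count for this class covers 123 pairs built from 113 reactions: by size, reaction energies shift by 0.2 kcal/mol in the median and differences change by 0.2 kcal/mol; eight in ten differences change by no more than 0.3 kcal/mol; a lower member can be named in the gas phase in 88 pairs: in the conductor-like model of toluene the same member is lower in 82, the other in none, and the call is too close in 6; the pairs counted for the class include this pair.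

Looking ahead to the next pair of this class, estimate the difference in the conductor-like model of toluene by the one in the gas phase; eight times out of ten the two lie within 0.3 kcal/mol; the ranking is kept in 82 of 88 ranked pairs; for a single reaction energy the median shift, 0.2 kcal/mol, is not above the 0.2 kcal/mol by which a difference changes; the counts compare one setting with the other and give no verdict on the continuum model.

This pair's own difference changes by 0.1 kcal/mol between the two settings, within the rule's 0.3 kcal/mol; and the isopropyl member keeps the lower reaction energy from the gas phase to the conductor-like model of toluene.

How often such an estimate holds was counted on some computed cases of the class; for further cases it may hold less often.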